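Groups around the reacting atoms, straight off the drawing: `C/[N:8]=[C:5](\C)[O:1][c:6]1ccccc1Br>>C[N:8]([C:5](C)=[O:1])[c:6]1ccccc1Br`. The step drawn here, read from left to right, is a Chapman rearrangement.

C5 carries a methyl group, a double bond to N8 and a single bond to O1. N8 carries a methyl group of its own and no hydrogen, so its two neighbours in the reactant are C5 and that methyl carbon. O1 has two neighbours, C5 and C6. C6 is a carbon of a benzene ring. One of its two ring neighbours bears a bromine atom and the other bears a hydrogen, which makes this an ortho-bromophenyl group on oxygen. The reactant is an aryl imidate with methyl groups on both the carbon and the nitrogen of its carbon-nitrogen double bond. Neither structure carries a formal charge.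

In the reactant, C6 and N8 are separated by O1 and C5. Four bonds change in this step: one forms, one breaks, and two change order. C6-N8 forms, joining the ring directly to the nitrogen. C6-O1 breaks, so the ring carbon exchanges its oxygen for that nitrogen. O1-C5 rises to a double bond, and C5-N8 drops to a single bond. The two methyl groups, the carbon-bromine bond and the ring hydrogens stand on neither list of changes.

New in the product is an amide: O1 is a carbonyl oxygen on C5, and N8 bears three carbon neighbours, namely C5, C6 and its methyl carbon.

In this class one molecule passes through the saddle point; level, geometries and harmonic frequencies: B3LYP-D3(BJ)/def2-SVP, gas phase; both barriers count from the reactant at its lowest located minimum. Vibrations keep half a quantum each even at absolute zero: the zero-point energy; its change on the way to the saddle point goes into the barrier. 38.6 kcal/mol in electronic energy, 37.2 kcal/mol with zero-point energy: a correction of -1.4 kcal/mol. In the 127 reactions counted for this class the median correction is -1.7 kcal/mol, four in five from -1.9 kcal/mol to -1.4 kcal/mol. What to try on a further reaction of the class: take off 1.7 kcal/mol, allow a margin of 0.3 kcal/mol; at least four cases in five stayed inside that. Here: 38.6 kcal/mol less 1.7 kcal/mol leaves 36.9 kcal/mol, against 37.2 kcal/mol computed: 0.3 kcal/mol apart, inside the margin.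

How often such an estimate holds was counted on some computed cases of the class; for further cases it may hold less often.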